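Notes to self on this step, as drawn: `c1(c(c(C)cs1)/[NH+:9]=[C:5](/c1ccc(cc1)F)C)C(N/N=C/c1cnccc1)=O.[nH:7]1[c:2]([cH:6]cc1)C.c1cccc(OP(=O)(Oc2ccccc2)[O-])c1>>c1c(ccc(c1)[C@:5](C)([C@@H:6]1[C:2](C)=[NH+:7]C=C1)[NH:9]c1c(csc1C(=O)N/N=C/c1cccnc1)C)F.c1c(OP(Oc2ccccc2)([O-])=O)cccc1`. C5 carries a methyl group and a fluorophenyl ring, and it is double-bonded to N9. N9 bears the formal positive charge, a hydrogen and the thiophene ring. On the other partner, C6 is a ring carbon of the pyrrole and carries a hydrogen. Its neighbour C2 holds the methyl group and is bonded to N7, the ring nitrogen with its hydrogen. The diphenyl phosphate stands on both sides of the arrow, drawn the same.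

As drawn, the step is an addition of an indole or pyrrole to an iminium ion, with a phosphate beside both.

One bond forms: C5-C6. C5-N9 drops to a single bond, C6-C2 becomes a single bond, and C2-N7 turns into a double bond. In the product N9 is neutral, C5 carries four single bonds, and the formal positive charge sits on N7.

Open questions for me: how long is C5-C6 at the saddle point? How far have C5-N9, C6-C2 and C2-N7 changed there? How high is the barrier, and where does the step end?

Taking the geometry now, the transition state has C5-C6 measuring 1.94 Å in the transition structure; beside it I note C5-C6 measuring 1.59 Å at the product end of the path.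

A note on terms: GFN2-xTB gave the bond orders, of Wiberg's kind. For the new bond the calculation gives a C5-C6 bond order of 0.49 at the saddle point. The bonds around it show a C5-N9 bond order of 1.23, a C6-C2 bond order of 1.19 and a C2-N7 bond order of 1.45.

On to the energies: the measure is gas-phase electronic energy, from the minimum at the start of the path, save where noted; at the reactant end the molecules form a single complex. OrbMol v2 (a neural network potential) yielded the structures and energies. The step carries a barrier of 24.7 kcal/mol. As for the product side, the calculation returns a reaction energy that comes to 19.0 kcal/mol from start to end of the path, with the products together as an ion pair. The barrier is that of a single initial conformer. The potential mimics ωB97M-V/def2-TZVPD. A shift fitted to DFT on related steps raised the energy of the saddle point by four tenths of a kcal/mol.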